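`O=[C:7]=[CH:6]F.COC(OC)[CH:2]=[O:5]>>COC(OC)[C@H:2]1[C@@H:6](F)[C:7](=O)[O:5]1`

`C[CH:6]=[C:7]=O.COC(OC)[CH:2]=[O:5]>>COC(OC)[C@@H:2]1[C@H:6](C)[C:7](=O)[O:5]1`

Each of the two reactions drawn here, read from left to right, is a [2+2] cycloaddition of a ketene with a carbonyl compound to a beta-lactone.

Both reactions share one carbonyl partner, dimethoxyacetaldehyde, `COC([CH:2]=[O:5])OC`. It is an aldehyde whose carbonyl carbon C2, double-bonded to O5, also carries a hydrogen and an acetal carbon with two methoxy groups. The ketene core is shared as well: C6 is double-bonded to C7, and C7 is double-bonded to an oxygen atom that stands outside the new bonds. In each reaction two bonds form, C6-C2 and C7-O5. C6-C7 drops to a single bond, C2-O5 drops to a single bond, and as drawn no bond breaks. The fluoro member and the methyl member differ in one group, and that group sits on C6, an atom of the new bond C6-C2. In the fluoro member C6 carries a fluorine atom and a hydrogen; in the methyl member it carries a methyl group and a hydrogen. Each product contains a four-membered ring. Its atoms run O5, C2, C6, C7, with C7 as the lactone carbonyl carbon. C2 bears the dimethoxymethyl group in both products, and C6 bears the fluorine atom in the fluoro member and the methyl group in the methyl member.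

All barriers here are electronic energies from one level, B3LYP-D3(BJ)/def2-SVP; the two barriers have the same kind of zero: the separated molecules; the energies in both media rest on the geometries optimised in the gas phase; no lower barrier is named where the two lie within 1.0 kcal/mol. The barriers in the gas phase are 6.9 kcal/mol for the fluoro member and 19.4 kcal/mol for the methyl member, a gap of 12.5 kcal/mol with the fluoro member as the lower. In a conductor-like polarizable continuum model of acetonitrile the barrier is 8.0 kcal/mol for the fluoro member and 19.7 kcal/mol for the methyl member: the two lie 11.7 kcal/mol apart, and the fluoro member has the lower barrier. The barriers move by +1.1 kcal/mol for the fluoro member and by +0.3 kcal/mol for the methyl member between the gas phase and the conductor-like model of acetonitrile; with its sign, as the methyl member's barrier less the fluoro member's, the gap reads +12.5 kcal/mol and then +11.7 kcal/mol: a move of 0.8 kcal/mol. Over 455 counted pairs, made of 355 reactions of this class, the median size of a barrier's move is 0.9 kcal/mol, that of a gap's move 0.7 kcal/mol; 1.5 kcal/mol or less is the move of eight gaps in ten; among the 332 pairs with a called gap in the gas phase the order is the same in the conductor-like model of acetonitrile for 306, the other way round for 5 and too close to call for 21; the count takes in this pair too. Should a further pair of this class come up, carry the gap over from the gas phase to the conductor-like model of acetonitrile unchanged and allow 1.5 kcal/mol, which covers eight cases of ten; a single barrier moves further, though by less than twice as much: 0.9 kcal/mol in the median against 0.7 kcal/mol; how true the continuum model is lies outside these numbers. This pair's own move of the gap, 0.8 kcal/mol, lies within the 1.5 kcal/mol that covers eight cases of ten; and the order stands: the lower barrier is the fluoro member's in the gas phase and in the conductor-like model of acetonitrile.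

How often such an estimate holds was counted on some computed cases of the class; for further cases it may hold less often.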